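At the reactant end of the path, before any bond has started to change, there are two separate molecules. One is a nitrile sulfide, `[S-][N+]#Cc1ccc(Cl)cc1`, and the other is a terminal alkyne, `C#CCC`. The step as drawn, with its reacting atoms labelled, is `Clc1ccc([C:6]#[N+:9][S-:8])cc1.CC[C:2]#[CH:5]>>CC[c:2]1[s:8][n:9][c:6](-c2ccc(Cl)cc2)[cH:5]1`. The step drawn here, read from left to right, is a 1,3-dipolar cycloaddition of a nitrile sulfide to an alkyne.

What does the nitrile sulfide bring to the step? It brings a chain of three reacting atoms: C6, N9 and S8, in that order. C6 is joined to N9 by a triple bond, and N9 is joined to S8 by a single bond. As drawn, N9 carries a positive formal charge and S8, at the end of the chain, a negative one.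

What sits on these three atoms? C6 carries a para-chlorophenyl group, attached through a ring carbon, with the chlorine on the ring position opposite that attachment. N9 and S8 carry no substituent at all.

What does the alkyne bring? It brings two reacting atoms, C2 and C5, joined by a triple bond. C2 carries an ethyl group and C5 carries a hydrogen, and these are the only groups on them.

Which bonds are new? Two bonds form, one at each end of the chain. The new bond C6-C5 joins the carbon bearing the aryl group to the alkyne carbon bearing the hydrogen. The new bond S8-C2 joins the sulfur to the alkyne carbon bearing the ethyl group.

What becomes of the two triple bonds? C6-N9 and C5-C2 are both drawn triple at the reactant end. In the product each still joins the same two atoms, now as a link of a ring, and is triple no longer.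

Where do the groups end up? The product, `CC[c:2]1[cH:5][c:6](-c2ccc(Cl)cc2)[n:9][s:8]1`, has a five-membered ring that runs C2, S8, N9, C6, C5 and back to C2. The ethyl group stands on C2, next to S8. The para-chlorophenyl group stands on C6, next to N9. C5 keeps its hydrogen and lies between C2 and C6.

Energies are electronic, at B3LYP-D3(BJ)/def2-SVP in the gas phase, counted from the complex of the two partners; how far a bond has come means the share made of its change in Wiberg bond order between the path's two ends. The step has a barrier of 14.0 kcal/mol and a reaction energy of -73.6 kcal/mol. The saddle point has C6-C5 at 2.26 Å (bond order 0.25) and S8-C2 at 2.82 Å (bond order 0.20).

There the two forming bonds have come 18% of their way on the mean; in its class, 205 steps computed alike, the median is 18% and eight of ten lie between 16% and 20%: this step lies inside that span. Of these steps the half with a reaction energy of -75.4 kcal/mol or under has its saddle points at a median of 17%, the other half at 19%: in this class the bonds have come less far at the saddle points of the more downhill steps; this step is of the less downhill half. Three classes, computed alike and ordered by their median reaction energies, each with that median and, behind it, the median of how far the bonds have come at its saddle points: this step's class, 205 steps: -75.4 kcal/mol, 18%; a 1,3-dipolar cycloaddition of a sulfine (a thiocarbonyl oxide) to an alkene, 299 steps: -30.6 kcal/mol, 37%; a [2+2] cycloreversion of a beta-lactam to an alkene and an isocyanate, 34 steps: +13.8 kcal/mol, 66%. Eight of ten or more of the steps of this step's class keep within 2 points of its median; allow for as much on a next step of the class; less far the more downhill that next step is. At the more reliable ωB97M-V/def2-TZVP the median reaction energy for this step's class would be about -83 kcal/mol in place of -75.4 kcal/mol. At ωB97M-V/def2-TZVP the median reaction energy for the 1,3-dipolar cycloaddition of a sulfine to an alkene would be about -27 kcal/mol in place of -30.6 kcal/mol.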